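`C[C:1]1(C)[S:7][CH:8]=[CH:5][CH:9]=[C:3]1c1ccoc1>>C[C:1](C)=[C:3](c1ccoc1)/[CH:9]=[CH:5]\[CH:8]=[S:7]`

`C[C:1]1(C)[CH:3]=[CH:9][CH:5]=[CH:8][S:7]1>>C[C:1](C)=[CH:3]/[CH:9]=[CH:5]\[CH:8]=[S:7]`

The two reactions shown share their class: either one, taken from left to right as drawn, is a six-electron ring opening of a 2H-thiopyran, in which the bond from sulfur to the saturated ring carbon breaks, to an open-chain thiocarbonyl compound with a cis middle double bond.

The 3-furyl member and the hydrogen member begin with the same six-membered ring, made of sulfur S7 and the five carbons C1, C3, C9, C5 and C8, with two methyl groups on the saturated carbon C1. The left-hand side of each reaction is that closed ring, with double bonds at C3-C9 and C5-C8. The right-hand side of each is an open chain of the same six atoms, with S7 at one end as a thiocarbonyl sulfur on C8 and C1 at the other end.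

S7-C1 breaks. C1-C3 rises to a double bond, C9-C5 rises to a double bond and S7-C8 rises to a double bond. C3-C9 drops to a single bond and C5-C8 drops to a single bond.

The one group that is changed stands on C3: a 3-furyl ring in the 3-furyl member, a hydrogen in the hydrogen member. On the left-hand side, that group is on an atom whose bonds change, a ring carbon directly bonded to C1. On the right-hand side, it is on the same atom, now an end of the C1-C3 double bond and singly bonded to C9.

Both reaction energies are defined alike: the difference between the reactant and the product, each at its lowest located minimum, with the left-hand side subtracted; structures are not part of the comparison: reactants and products are those of B3LYP-D3(BJ)/def2-SVP, and so are the harmonic frequencies; what is compared throughout is the reaction energy at B3LYP-D3(BJ)/def2-SVP in the gas phase; two reaction energies within 1.0 kcal/mol of each other are too close to call; otherwise the more negative one is named as the lower; the conditions behind a free energy are an ideal gas at 1 atm for each molecule, and 298.15 K.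

In electronic energy the reaction energy of the 3-furyl member is 15.9 kcal/mol and that of the hydrogen member 10.9 kcal/mol; the two differ by 5.0 kcal/mol, with the hydrogen member the lower.

In free energy, 13.2 kcal/mol is computed as the reaction energy of the 3-furyl member, 7.8 kcal/mol as that of the hydrogen member; the difference comes to 5.4 kcal/mol, and the lower value belongs to the hydrogen member.

The difference, the hydrogen member's reaction energy less the 3-furyl member's, is itself a reaction energy: that of a formal exchange, the hydrogen member's reaction run forwards and the 3-furyl member's run backwards.

The step from electronic energy to free energy changes the reaction energy of the 3-furyl member by -2.7 kcal/mol and that of the hydrogen member by -3.1 kcal/mol: the difference goes from -5.0 kcal/mol to -5.4 kcal/mol, a change of 0.4 kcal/mol.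

From 205 reactions of this class 222 pairs were formed and counted: 0.3 kcal/mol is the median size of a difference's change, 2.8 kcal/mol that of a reaction energy's shift; in eight pairs out of ten the change is 0.6 kcal/mol or less; of 181 pairs with a lower member in electronic energy, that member is still the lower in free energy in 171, the other one in none, and the call is too close in 10; this pair is part of that count.

If a further pair from the class is to be judged, take the difference as it stands in electronic energy and use that value in free energy: eight pairs out of ten stay within 0.6 kcal/mol; of the 181 ranked pairs the ranking survives in 171; single reaction energies are shifted at least twice as much, 2.8 kcal/mol against 0.3 kcal/mol in the median; the accuracy of the harmonic treatment is not what these counts test.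

The rule, applied to this pair, misses by 0.4 kcal/mol, within the 0.6 kcal/mol allowed; the hydrogen member stays the lower member, in electronic energy and in free energy.

How often such an estimate holds was counted on some computed cases of the class; for further cases it may hold less often.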